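What happens to the bonds in this step, and how high is its barrier?

Take it slowly, and begin with the groups in the drawing: `COc1ccc([S@:4](=[O:2])[S:6][CH3:5])cc1>>COc1ccc([S:4][OH:2])cc1.[S:6]=[CH2:5]`. On the left, S4 carries three partners: a benzene ring with a methoxy group para to S4, the oxygen O2 by a double bond, and the sulfur S6 by a single bond. S6 in turn bears a methyl group, whose carbon is C5, and H5 is one of the three hydrogens on C5.

The step drawn here, read from left to right, is a syn elimination of a thiosulfinate over five centres, giving a thiocarbonyl compound and a sulfenic acid.

Now follow the named atoms from left to right. H5 is bonded to C5 on the left and to O2 on the right, so H5-C5 breaks and H5-O2 forms. S6 is bonded to S4 on the left and stands in a separate molecule on the right, so S6-S4 breaks. C5-S6 rises to a double bond. The new molecules are these: in one, O2 bears the former H5 and is joined to S4 by a single bond; in the other, C5 bears two hydrogens and S6 is its sole partner besides them.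

Measured from the reactant at its lowest located minimum, the two barriers share one level, B3LYP-D3(BJ)/def2-SVP in the gas phase, which also gave geometries and harmonic frequencies; in this class one molecule passes through the saddle point.

The energy that vibrations keep at absolute zero, the zero-point energy, differs between starting point and saddle point: that difference is added to the electronic barrier.

A correction of -3.4 kcal/mol leads from this step's barrier of 18.6 kcal/mol in electronic energy to 15.2 kcal/mol with zero-point energy.

32 of this class's steps give a median correction of -3.6 kcal/mol; their middle four fifths span -3.7 kcal/mol to -3.3 kcal/mol; the step told here lies inside that range.

To estimate a further step of this class, take 3.6 kcal/mol off its electronic barrier and expect to be within 0.3 kcal/mol, as for at least four in five counted steps.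

On this step the rule predicts 15.0 kcal/mol, the calculation finds 15.2 kcal/mol, 0.2 kcal/mol away, inside the margin. The def2-SVP basis is too small for the bonds of oxidised sulfur. On the same geometries the more reliable ωB97M-V/def2-TZVP gives this step an electronic barrier of 30.4 kcal/mol.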